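`C=C[C:2]#[N+:1][O-:8].C[C:3](C(F)F)=[O:5]`

I change one thing here: the group on C2, the carbon of the triple bond in a nitrile oxide. Five groups are tried there: vinyl, bromo, methyl, trifluoromethyl and chloro, giving `C=CC#[N+][O-]`, `[O-][N+]#CBr`, `CC#[N+][O-]`, `[O-][N+]#CC(F)(F)F` and `[O-][N+]#CCl`. Every one of them meets the same ketone, `C[C:3](=[O:5])C(F)F`, with its carbonyl carbon C3 carrying a methyl group and a difluoromethyl group. Written out for the vinyl member, the reaction is `C=C[C:2]#[N+:1][O-:8].C[C:3](C(F)F)=[O:5]>>C=C[C:2]1=[N:1][O:8][C@@:3](C)(C(F)F)[O:5]1`.

Two bonds form in this step: C2-O5 and O8-C3. The ketone oxygen O5 lands on C2, and the oxygen O8 of the nitrile oxide lands on the ketone carbon C3. As drawn, O5-C3 drops to a single bond, and C2-N1 goes from a triple bond to a double bond. At the transition state the reacting atoms form a ring of five atoms in every member. Each product is a ring of five atoms, running C2, N1, O8, C3, O5, as in `C[C@@]1(C(F)F)ON=C(C(F)(F)F)O1` for the trifluoromethyl member.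

The varied group hangs straight on C2, one of the two carbons taking a new bond, and it stays on that carbon in the product. C3 and everything around it is the same in all five. By the atom attached to C2, the members sort into three sets. Bromo and chloro put a halogen there. Methyl and trifluoromethyl put a carbon with four single bonds there, carrying hydrogens in one case and fluorines in the other. Vinyl puts a carbon of a double bond there.

That leaves three plain questions for anyone planning this ring closure. How high is the climb for each group? Where on the path does the transition state stand, and how do the two new bonds compare there? What does the reaction energy do from group to group, and does it go along with the climb?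

The setting, unless another is named: electronic energy, ωB97M-V/def2-TZVP//B3LYP-D3(BJ)/def2-SVP, the gas phase, with a barrier measured from the separated molecules. Starting from the reaction drawn above, the calculation gives a barrier of 8.8 kcal/mol in electronic energy above the separated molecules at ωB97M-V/def2-TZVP//B3LYP-D3(BJ)/def2-SVP in the gas phase for the vinyl member. Now set methyl beside bromo: the barrier in electronic energy above the separated molecules at ωB97M-V/def2-TZVP//B3LYP-D3(BJ)/def2-SVP in the gas phase for the methyl member, 8.7 kcal/mol, is lower than that for the bromo member, 9.8 kcal/mol. The other halogen member comes out with a barrier of 8.0 kcal/mol in electronic energy above the separated molecules at ωB97M-V/def2-TZVP//B3LYP-D3(BJ)/def2-SVP in the gas phase for the chloro member. That leaves the partner of methyl among the drawn groups. The highest barrier in electronic energy above the separated molecules at ωB97M-V/def2-TZVP//B3LYP-D3(BJ)/def2-SVP in the gas phase in the series is 13.7 kcal/mol, for the trifluoromethyl member. Across the five members, the calculation finds a range of 5.7 kcal/mol between the lowest and the highest value of the barrier in electronic energy above the separated molecules at ωB97M-V/def2-TZVP//B3LYP-D3(BJ)/def2-SVP in the gas phase in the series.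

Now to the bonds themselves. The bond orders are of Wiberg's kind, in the IAO basis, at B3LYP-D3(BJ)/def2-SVP. Where on the path does the transition state stand? The transition state is early in all five members. Counted in bond order, the two forming bonds have made 30% of their change in bond order on average at the transition state of the vinyl member. Turning to the chloro compound, the two forming bonds have made 26% of their change in bond order on average at the transition state of the chloro member.

The new bond to C2 can also be read as a distance in the optimised structures. In rising order of the length of C2-O5 at the transition state: the trifluoromethyl member, 1.93 Å; the methyl member, 1.99 Å, and the vinyl member, 1.99 Å, and the bromo member, 2.00 Å, and the chloro member, 2.01 Å, about the same.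

How do the two new bonds compare inside one member? O8-C3 at the transition state of the trifluoromethyl member, 2.20 Å, is longer than C2-O5, 1.93 Å. Read by bond order, C2-O5 and O8-C3 are about equally far along at the transition state of the trifluoromethyl member. And with a halogen on C2? C2-O5 at the transition state of the chloro member, 2.01 Å, is shorter than O8-C3, 2.14 Å. Here too the bond orders have their say: O8-C3 and C2-O5 are about equally far along at the transition state of the chloro member.

Now the reaction energies. In rising order of the reaction energy in electronic energy between the separate, relaxed molecules of the two sides at ωB97M-V/def2-TZVP//B3LYP-D3(BJ)/def2-SVP in the gas phase: the chloro member, -49.2 kcal/mol; the bromo member, -45.9 kcal/mol; the trifluoromethyl member, -43.3 kcal/mol, and the vinyl member, -43.2 kcal/mol, and the methyl member, -42.9 kcal/mol, about the same. Does the reaction energy go along with the barrier here? Among the five members, in three of the four pairs that differ in both, the lower barrier in electronic energy above the separated molecules at ωB97M-V/def2-TZVP//B3LYP-D3(BJ)/def2-SVP in the gas phase goes with the lower reaction energy between the separate, relaxed molecules of the two sides, in the other one with the higher; in two further pairs the barrier differs though the reaction energy does not.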